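`CC(=O)C[c:5]1[n:6][n:3][n:7](C)[n:1]1`

A methylene group on C5 and a methyl group on N7 are the two substituents of the ring in the reaction drawn as `CC(=O)C[c:5]1[n:6][n:3][n:7](C)[n:1]1>>CC(=O)C[C:5]#[N+:1][N-:7]C.[N:6]#[N:3]`. The step drawn here, read from left to right, is a loss of dinitrogen from a 2,5-disubstituted tetrazole to a nitrile imine. The ring of the reactant has five members, one carbon atom and four nitrogen atoms. Its one carbon atom is C5, and the ring neighbours of C5 are N1 and N6. From N6 the ring runs on through N3 and N7 to N1. The methylene carbon on C5 is joined to the carbonyl carbon of a ketone, and that carbonyl carbon bears a methyl group. This side chain holds no labelled atom, and none of its bonds changes in the step as drawn. N7 is the one ring nitrogen with a substituent; N1, N3 and N6 bear none. No atom of the reactant carries a formal charge. Two bonds of the ring break: C5-N6 and N7-N3. These two bonds flank the pair N3 and N6, and that pair is cut out of the ring as one unit. It appears as the dinitrogen `[N:6]#[N:3]`, in which N3-N6 is drawn as a triple bond and neither atom bears anything else. The three remaining ring atoms, C5, N1 and N7, form an open chain in the nitrile imine `C[N-:7][N+:1]#[C:5]CC(C)=O`. New in it are the triple bond C5-N1, a formal positive charge on N1 and a formal negative charge on N7, which still bears its methyl group. B3LYP-D3(BJ)/def2-SVP, gas phase, for energies, geometries and harmonic frequencies alike; in this class one molecule passes through the saddle point, and both barriers count from the reactant at its lowest located minimum. Zero-point energy is what a molecule's vibrations keep at absolute zero; a barrier takes in its change from starting point to saddle point. A correction of -3.8 kcal/mol leads from 44.2 kcal/mol in electronic energy to 40.4 kcal/mol with zero-point energy. 197 reactions counted for the class: a median correction of -3.7 kcal/mol, four in five between -3.9 kcal/mol and -3.6 kcal/mol. For a further reaction of the class: its electronic barrier less 3.7 kcal/mol, margin 0.2 kcal/mol: enough in at least four of five counted reactions. What the median correction gives here, 40.5 kcal/mol, misses the computed 40.4 kcal/mol by 0.1 kcal/mol: inside the margin.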